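What has to change in `C/[CH:3]=[CH:2]/[C:1](O)=[C:7](/C)O` to reach `C[CH:3]1[CH:2]=[C:1](O)[C:7]1(C)O`? One bond is new: C7-C3 forms, joining the two ends of the four-carbon chain C3, C2, C1, C7. Along that chain the drawn bonds shift. C1-C7 drops to a single bond, C2-C3 drops to a single bond, and C1-C2 rises to a double bond. Nothing is cut loose; both hydroxyl groups and both methyl groups stay on the carbons that carry them. At the saddle point the reacting atoms form a ring of four atoms.

That much can be read from the structures. What they leave open is the height of the climb, and a height means nothing until its terms are fixed. Fixed they are: barriers are counted from the minimum at the reactant end of the path; unless something else is named they are given in electronic energy, in the gas phase, at B3LYP-D3(BJ)/def2-SVP. The saddle point and the minima on both sides of it were optimised there, and the other levels are single points on those geometries.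

How high is the climb at the geometry's own level? The calculation gives a 43.0 kcal/mol barrier in electronic energy above the minimum at the reactant end of the path at B3LYP-D3(BJ)/def2-SVP in the gas phase. And where does the product end lie against the reactant end? The same calculation gives a reaction energy of 7.5 kcal/mol in electronic energy between the minima at the two ends of the path at B3LYP-D3(BJ)/def2-SVP in the gas phase.

A sceptic now asks how firmly these two numbers stand when the functional and the basis set are exchanged. Take the other functionals one after another. For the barrier, going from B3LYP-D3(BJ)/def2-SVP to M06-2X/def2-TZVP//B3LYP-D3(BJ)/def2-SVP, in electronic energy in the gas phase, raises the barrier, counted from the minimum at the reactant end of the path, by 1.9 kcal/mol. What becomes of the reaction energy there? The calculation gives a reaction energy of 4.6 kcal/mol in electronic energy between the minima at the two ends of the path at M06-2X/def2-TZVP//B3LYP-D3(BJ)/def2-SVP in the gas phase.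

Next the third functional, with the same questions. For the barrier, going from B3LYP-D3(BJ)/def2-SVP to ωB97M-V/def2-TZVP//B3LYP-D3(BJ)/def2-SVP, in electronic energy in the gas phase, moves the barrier, counted from the minimum at the reactant end of the path, by 0.4 kcal/mol, which counts as about the same. For the two ends of the path the calculation gives a reaction energy of 2.5 kcal/mol in electronic energy between the minima at the two ends of the path at ωB97M-V/def2-TZVP//B3LYP-D3(BJ)/def2-SVP in the gas phase.

What do the three barriers look like side by side? In the calculation, with the saddle point and the minima on both sides kept as optimised at B3LYP-D3(BJ)/def2-SVP, the barrier in electronic energy above the minimum at the reactant end of the path in the gas phase comes to 44.9 kcal/mol at M06-2X/def2-TZVP, 43.5 kcal/mol at ωB97M-V/def2-TZVP and 43.0 kcal/mol at B3LYP-D3(BJ)/def2-SVP.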